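Look first at the groups around the reacting atoms. Start with the dipole, `CC(=O)/[CH:2]=[N+:3](\C)[CH2-:4]`. It has three atoms in a row: C2, N3 and C4. C2 carries an acetyl group and one hydrogen, and a double bond joins it to N3. N3 carries a methyl group and the formal positive charge. C4 is a bare methylene end with the formal negative charge. Now take the alkene of one member, `N#CC[CH:8]=[CH2:6]`. C6 is a bare methylene end, and C8 carries one hydrogen and the group we care about today. The whole reaction of that member is drawn as `CC(=O)/[CH:2]=[N+:3](\C)[CH2-:4].N#CC[CH:8]=[CH2:6]>>CC(=O)[C@H:2]1[N:3](C)[CH2:4][CH2:6][C@@H:8]1CC#N`.

Which bonds have to change? Two bonds form, C2-C8 and C4-C6, and C8-C6 and C2-N3 each drop to a single bond. Now read the product, `CC(=O)[C@@H:2]1[C@@H:8](CC#N)[CH2:6][CH2:4][N:3]1C`. You find a five-membered ring with one nitrogen in it. The acetyl group and the group from the alkene stand on neighbouring ring carbons, C2 and C8, and the formal charges are gone.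

What differs from member to member? Only the group on C8; the dipole is the same in all four. Besides the cyanomethyl alkene you have just met, there are the trifluoromethyl alkene `[CH2:6]=[CH:8]C(F)(F)F`, the methylseleno alkene `[CH2:6]=[CH:8][Se]C` and the methyl alkene `[CH2:6]=[CH:8]C`. Sort them by the atom bonded to C8. In three members that atom is a carbon, and in the methylseleno member it is a selenium that carries a methyl group. Among the three carbons, the one of the methyl member carries three hydrogens and the one of the trifluoromethyl member three fluorines. The one of the cyanomethyl member is a methylene carrying the cyano group, which stands one carbon away from C8.

What would you guess from these drawings alone? A forecaster saw only the structures. The forecaster reasoned that the group on C8 would tune the alkene electronically. It reasoned that C4 would be the most nucleophilic site of the dipole. The forecaster expected that the trifluoromethyl group would make C6 electrophilic and lower the acceptor orbital of the alkene. The charge flow from C4 into C6 should then be well matched, and this member should have the lowest barrier. The forecaster judged that the methylseleno group would act as a polarizable donor toward C2. That should give a second, weaker way to lower the barrier, and this member would come next. The forecaster argued that the cyanomethyl group would withdraw only inductively through its methylene. It would then give a small activation over a plain alkyl group and would sit third. The forecaster expected that the methyl group would offer no polar assistance in either direction, and that its member would have the highest barrier.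

Here is the footing for the numbers: what follows is electronic energy at ωB97M-V/def2-TZVP on geometries from B3LYP-D3(BJ)/def2-SVP in the gas phase, with each barrier counted from the separated molecules, wherever nothing else is named. How high are the barriers, then? The blind forecast that the barriers would rise in the order the trifluoromethyl member, the methylseleno member, the cyanomethyl member and the methyl member does not hold: in rising order of the barrier in electronic energy above the separated molecules at ωB97M-V/def2-TZVP//B3LYP-D3(BJ)/def2-SVP in the gas phase: the trifluoromethyl member, -0.5 kcal/mol; the cyanomethyl member, 1.2 kcal/mol; the methylseleno member, 4.2 kcal/mol, and the methyl member, 4.6 kcal/mol, about the same. Across the four members you are looking at a range of 5.1 kcal/mol between the lowest and the highest value of the barrier in electronic energy above the separated molecules at ωB97M-V/def2-TZVP//B3LYP-D3(BJ)/def2-SVP in the gas phase in the series.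

Now to the bonds themselves. By bond order is meant the Wiberg bond order in the IAO basis, at B3LYP-D3(BJ)/def2-SVP. Where on the path do the transition states stand? The transition state is early in all four members. Take the forming bond C2-C8 and read it member by member. C2-C8 has made 16% of its change in bond order at the transition state of the trifluoromethyl member, and C2-C8 has made 21% of its change in bond order at the transition state of the methylseleno member. In the remaining pair, C2-C8 has made 24% of its change in bond order at the transition state of the methyl member, and C2-C8 has made 25% of its change in bond order at the transition state of the cyanomethyl member. And the other forming bond? In rising order of the share of its change in bond order that C4-C6 has made at the transition state: the trifluoromethyl member, 28%; the methyl member, 35%, and the cyanomethyl member, 36%, and the methylseleno member, 38%, about the same. Now count both forming bonds at once. The two forming bonds have made 22% of their change in bond order on average at the transition state of the trifluoromethyl member, and the two forming bonds have made 29% of their change in bond order on average at the transition state of the methyl member. For the remaining pair, the two forming bonds have made 30% of their change in bond order on average at the transition state of the cyanomethyl member, and the two forming bonds have made 30% of their change in bond order on average at the transition state of the methylseleno member. How evenly do the two bonds change? In rising order of the synchronicity at the transition state: the methylseleno member, 0.71, and the trifluoromethyl member, 0.74, about the same; the methyl member, 0.80, and the cyanomethyl member, 0.81, about the same.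

One quantity remains, the energy of the whole reaction, from the two molecules to the ring. In rising order of the reaction energy in electronic energy between the separate, relaxed molecules of the two sides at ωB97M-V/def2-TZVP//B3LYP-D3(BJ)/def2-SVP in the gas phase: the trifluoromethyl member, -63.2 kcal/mol, and the cyanomethyl member, -63.1 kcal/mol, about the same; the methyl member, -61.2 kcal/mol; the methylseleno member, -59.9 kcal/mol. Does the reaction energy go along with the barrier here?

Among the four members, in every pair that differs in both, the lower barrier in electronic energy above the separated molecules at ωB97M-V/def2-TZVP//B3LYP-D3(BJ)/def2-SVP in the gas phase goes with the lower reaction energy between the separate, relaxed molecules of the two sides; in one further pair the barrier differs though the reaction energy does not.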